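`COC(=O)[C:2]1=[CH:1][CH:4]=[CH:7][CH2:9][S:3]1`

What happens to the ring opening of this sulfur ring when the group on C2 is changed from methoxycarbonyl to methoxymethyl?

Let us go slowly and begin with the drawing. Here is the methoxycarbonyl member as a reaction: `COC(=O)[C:2]1=[CH:1][CH:4]=[CH:7][CH2:9][S:3]1>>COC(=O)[C:2](/[CH:1]=[CH:4]\[CH:7]=[CH2:9])=[S:3]`. The other member starts from `COC[C:2]1=[CH:1][CH:4]=[CH:7][CH2:9][S:3]1`. Each reactant is a six-membered ring holding one sulfur atom. Only the group on C2 differs. C2 is bonded to S3, and S3 is one end of the bond that breaks, S3-C9. The varied group therefore sits next to a reacting atom and stands on neither end of that bond.

Now follow the bonds around the ring. S3-C9 breaks. S3-C2 rises to a double bond, and C1-C2 drops to a single bond. Further along, C4-C1 and C9-C7 each rise to a double bond, while C7-C4 drops to a single bond. What remains is an open chain with a carbon-sulfur double bond at C2 and a methylene end at C9.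

What would one expect from these structures alone? The forecaster reasoned that the methoxymethyl group would stay a saturated spectator. It reasoned that the ester group on C2 would take up the polarization developing along the carbon-sulfur unit as S3-C9 stretches. The forecaster reasoned that the transition state would already carry a good part of the thiocarbonyl character, and that the ester should therefore give the lower barrier of the pair. The forecaster expected a damped effect because it pictured the group two bonds from the breaking bond; it also assumed that the ester would steady the reactant through conjugation with C1-C2.

What follows is electronic energy at ωB97M-V/def2-TZVP on geometries from B3LYP-D3(BJ)/def2-SVP in the gas phase, with each barrier counted from the reactant at its lowest located minimum, wherever nothing else is named. On the direction of the effect, the blind forecast that the methoxycarbonyl member would have the lower barrier does not hold: the barrier in electronic energy above the reactant at its lowest located minimum at ωB97M-V/def2-TZVP//B3LYP-D3(BJ)/def2-SVP in the gas phase for the methoxycarbonyl member, 35.8 kcal/mol, is higher than that for the methoxymethyl member, 32.0 kcal/mol. The blind forecast of 2.0 kcal/mol for the gap by which the methoxycarbonyl member would lie below the other, both barriers taken in electronic energy above the reactant at its lowest located minimum at ωB97M-V/def2-TZVP//B3LYP-D3(BJ)/def2-SVP in the gas phase, came out 5.8 kcal/mol too large. Put as one difference, the barrier in electronic energy above the reactant at its lowest located minimum at ωB97M-V/def2-TZVP//B3LYP-D3(BJ)/def2-SVP in the gas phase of the methoxymethyl member lies 3.8 kcal/mol below that of the methoxycarbonyl member.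

Now look at each transition state. By bond order is meant the Wiberg bond order in the IAO basis, by charge the IAO charge, at B3LYP-D3(BJ)/def2-SVP. The transition state is late in both members. The varied group stands on C2, and C2 is bonded to S3. The next atom to ask about is S3. At this end of the breaking bond, the charge on S3 at the transition state of the methoxycarbonyl member, -0.01 e, is more positive than that at the transition state of the methoxymethyl member, -0.07 e. At C9, the other end, the charge on C9 at the transition state of the methoxycarbonyl member, -0.21 e, and that at the transition state of the methoxymethyl member, -0.21 e, are about the same. The step ends at the open chain, where the reaction energy in electronic energy between the reactant and the product, each at its lowest located minimum at ωB97M-V/def2-TZVP//B3LYP-D3(BJ)/def2-SVP in the gas phase for the methoxycarbonyl member, 25.3 kcal/mol, is higher than that for the methoxymethyl member, 20.0 kcal/mol.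

Does the charge on S3 at the transition state go along with the barrier here?

In this pair the lower barrier in electronic energy above the reactant at its lowest located minimum at ωB97M-V/def2-TZVP//B3LYP-D3(BJ)/def2-SVP in the gas phase goes with the more negative charge on S3 at the transition state.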